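When I read a barrier for a step like this, I start with the drawings and then look for the name of the level beside the number. The ketene `CO[C:9](C)=[C:2]=O` carries a methoxy group and a methyl group on C9, with C9 doubly bonded to C2 and C2 doubly bonded to its own oxygen. The aldehyde `FC[CH:3]=[O:1]` has one hydrogen and a fluoromethyl group on C3, with C3 doubly bonded to O1. C9 has no hydrogen on it, and C3 stands right next to the carbon that bears the fluorine.

The product is drawn as `CO[C@:9]1(C)[C:2](=O)[O:1][C@@H:3]1CF`. Two bonds form: C9-C3 and C2-O1. C9-C2 drops to a single bond, and C3-O1 drops to a single bond. What comes out is a four-membered lactone, with the methoxy and methyl groups on one ring carbon and the fluoromethyl group on the neighbouring ring carbon.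

The drawings give both ends of the step and say nothing about the height of the pass between them. How high is the barrier? What reaction energy goes with it? How far do these two numbers differ from one level to another?

The saddle point and the minima on both sides were optimised at B3LYP-D3(BJ)/def2-SVP, and each of the other levels here is a single point on those structures. One convention comes next: what follows is electronic energy at B3LYP-D3(BJ)/def2-SVP in the gas phase wherever nothing else is named, with each barrier counted from the separated molecules. For ketene and aldehyde going to the lactone, the calculation gives a 13.1 kcal/mol barrier in electronic energy above the separated molecules at B3LYP-D3(BJ)/def2-SVP in the gas phase. Beside that barrier stands a -44.4 kcal/mol reaction energy in electronic energy between the separate, relaxed molecules of the two sides at B3LYP-D3(BJ)/def2-SVP in the gas phase.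

Now keep the basis set of the optimisation and take another functional. This single point returns a 10.8 kcal/mol barrier in electronic energy above the separated molecules at PBE0-D3(BJ)/def2-SVP//B3LYP-D3(BJ)/def2-SVP in the gas phase. For the whole step it has a -52.2 kcal/mol reaction energy in electronic energy between the separate, relaxed molecules of the two sides at PBE0-D3(BJ)/def2-SVP//B3LYP-D3(BJ)/def2-SVP in the gas phase. In direct terms, set against B3LYP-D3(BJ)/def2-SVP, PBE0-D3(BJ)/def2-SVP//B3LYP-D3(BJ)/def2-SVP lowers the barrier, counted from the separated molecules, by 2.3 kcal/mol, both in electronic energy in the gas phase.

The next level on the list brings a new basis set. Its single point yields an 18.9 kcal/mol barrier in electronic energy above the separated molecules at B3LYP/6-31G(d)//B3LYP-D3(BJ)/def2-SVP in the gas phase. The lactone then comes with a -38.8 kcal/mol reaction energy in electronic energy between the separate, relaxed molecules of the two sides at B3LYP/6-31G(d)//B3LYP-D3(BJ)/def2-SVP in the gas phase. Measured from the level of the optimisation, set against B3LYP-D3(BJ)/def2-SVP, B3LYP/6-31G(d)//B3LYP-D3(BJ)/def2-SVP raises the barrier, counted from the separated molecules, by 5.8 kcal/mol, both in electronic energy in the gas phase.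

The last level on the list has a new functional and a new basis set at once. Here the ketene and the aldehyde face a 21.1 kcal/mol barrier in electronic energy above the separated molecules at ωB97X-D/6-311+G(d,p)//B3LYP-D3(BJ)/def2-SVP in the gas phase. The two sides of the equation stand at a -44.1 kcal/mol reaction energy in electronic energy between the separate, relaxed molecules of the two sides at ωB97X-D/6-311+G(d,p)//B3LYP-D3(BJ)/def2-SVP in the gas phase. Measured in the same way, set against B3LYP-D3(BJ)/def2-SVP, ωB97X-D/6-311+G(d,p)//B3LYP-D3(BJ)/def2-SVP raises the barrier, counted from the separated molecules, by 8.0 kcal/mol, both in electronic energy in the gas phase.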